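`[CH2:8]=[NH+:4][CH2-:7].CC[C:2](C)=[CH2:3]`

Start with what hangs on the reacting atoms. The dipole `C=[NH+][CH2-]` is plain: N4 carries one hydrogen and the positive charge, C8 is a methylene end double-bonded to N4, and C7 is a methylene end with the negative charge. The alkene `[CH2:3]=[C:2](C)CC` differs at its two ends. C3 is a bare methylene end, while C2 carries a methyl group and an ethyl group. The step as drawn is `[CH2:8]=[NH+:4][CH2-:7].CC[C:2](C)=[CH2:3]>>CC[C@@:2]1(C)[CH2:7][NH:4][CH2:8][CH2:3]1`.

As drawn, from left to right, this step is a 1,3-dipolar cycloaddition of an azomethine ylide to an alkene.

Reading across the arrow, two bonds form, C8-C3 and C7-C2: the methylene end C7 goes onto the substituted carbon C2, while C8 goes onto C3. C8-N4 drops to a single bond, and C3-C2 drops to a single bond. A five-membered ring closes in the product, made of C2, C7, N4, C8 and C3, with N4 as a neutral ring nitrogen still holding its hydrogen. C2 ends up as a ring carbon with four different neighbours: the methyl group, the ethyl group, C7 and C3. The route followed in this calculation is the exo one, and at the transition state the reacting atoms form a ring of five atoms.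

Two conventions apply from here on. What follows is electronic energy at B3LYP-D3(BJ)/def2-SVP in the gas phase, with each barrier counted from the complex of the two partners, wherever nothing else is named. By bond order is meant the Wiberg bond order in the IAO basis, by charge the IAO charge.

Look at the two pairs of atoms that must join, C8 with C3 and C7 with C2. 25% of the way along the stretch of the path in which the bonds change, the electronic energy at B3LYP-D3(BJ)/def2-SVP in the gas phase lies 3.4 kcal/mol above the complex of the two partners; C8-C3 measures 2.70 Å (bond order 0.12), C7-C2 measures 2.69 Å (0.12).

Where does the transition state lie? 41% of the stretch of the path in which the bonds change lies before the transition state. How high is it? The calculation gives a 4.7 kcal/mol barrier above the complex of the two partners, in electronic energy at B3LYP-D3(BJ)/def2-SVP in the gas phase. A second calculation on the same structure gives a 6.5 kcal/mol barrier above the complex of the two partners, in electronic energy at ωB97M-V/def2-TZVP//B3LYP-D3(BJ)/def2-SVP in the gas phase.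

How far have the two forming bonds come at that point? Early or late is judged here by the bond orders: on average the two forming bonds have come 25% of their way at the transition state (early under 40%, late over 60%), which makes it early; the place on the way, in per cent of the stretch, is a second measure.

C2 carries two groups and C3 carries none beyond its hydrogens. Which of the two new bonds has come further at the transition state? At the transition state, C8-C3 and C7-C2 are about equally far along.

Do the two bonds change one after the other, or side by side? Along the path C8-C3 and C7-C2 change together. Along the path the bonds change in one stage.

At what stage does each new bond reach the midpoint of its change? C8-C3 reaches half of its change at 57% of the stretch of the path in which the bonds change, and C7-C2 reaches half of its change at 58% of that stretch.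

Now back to the same pairs of atoms, C8 with C3 and C7 with C2. 100% of the way along the stretch of the path in which the bonds change, the electronic energy at B3LYP-D3(BJ)/def2-SVP in the gas phase lies 48.1 kcal/mol below the complex of the two partners; C8-C3 measures 1.69 Å (bond order 0.95), C7-C2 measures 1.72 Å (0.90).

At 100% of that stretch the path is not yet at its end: the energy there lies 11.1 kcal/mol above the minimum at the product end of the path. The whole step comes to a reaction energy of -59.2 kcal/mol between the minima at the two ends of the path, in electronic energy at B3LYP-D3(BJ)/def2-SVP in the gas phase.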